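In `Cl[C:7]1=[C:5](c2cccnc2)[C@H:1]2CC[C@@H:6]1[C:8]2=[O:4]` the carbonyl carbon C8 bridges two ring carbons, C1 and C6, and each of these carries one hydrogen. C1 is bonded to C5, which bears the pyridine ring. C6 is bonded to C7, which bears the chlorine. C5 and C7 share a double bond, and two methylene groups link C1 to C6 on the other side.

The step as drawn is `Cl[C:7]1=[C:5](c2cccnc2)[C@H:1]2CC[C@@H:6]1[C:8]2=[O:4]>>[O+:4]#[C-:8].Cl[C:7]1=[CH:6]CC[CH:1]=[C:5]1c1cccnc1`. The step drawn here, read from left to right, is a cheletropic loss of carbon monoxide from a cyclic ketone to a diene.

C1-C8 breaks and C6-C8 breaks, C8-O4 rises to a triple bond, and C8 departs with O4 as carbon monoxide. The remaining ring has six members. In it, C6-C7 rises to a double bond, C5-C1 rises to a double bond, and C7-C5 drops to a single bond.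

Two things are open. How high is the saddle point that separates these two ends? And is that height one number, or several, once the kind of energy changes?

The first question needs a convention: unless something else is named, an energy here is an electronic energy at ωB97M-V/def2-TZVP on geometries from B3LYP-D3(BJ)/def2-SVP in the gas phase and a barrier is counted from the reactant at its lowest located minimum. On that footing, the calculation finds a barrier that comes to 39.0 kcal/mol above the reactant at its lowest located minimum, in electronic energy at ωB97M-V/def2-TZVP//B3LYP-D3(BJ)/def2-SVP in the gas phase.

What becomes of that figure once the vibrations enter at their zero point? The step then has a barrier that comes to 36.2 kcal/mol above the reactant at its lowest located minimum, in electronic energy with zero-point energy at ωB97M-V/def2-TZVP//B3LYP-D3(BJ)/def2-SVP in the gas phase.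

Thermal terms come next. Here the saddle point shows a barrier that comes to 36.7 kcal/mol above the reactant at its lowest located minimum, in enthalpy at ωB97M-V/def2-TZVP//B3LYP-D3(BJ)/def2-SVP in the gas phase.

Which number belongs to the free energy? That quantity is the one that enters the rate of a step in transition state theory: the reversible work of carrying the reactant to the transition state at constant temperature and pressure. For this saddle point the calculation arrives at a barrier that comes to 35.4 kcal/mol above the reactant at its lowest located minimum, in free energy (harmonic, 1 atm) at ωB97M-V/def2-TZVP//B3LYP-D3(BJ)/def2-SVP in the gas phase.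

Does the handling of the softest vibrations move that free energy? The alternative treatment brings a barrier that comes to 35.7 kcal/mol above the reactant at its lowest located minimum, in free energy (low modes after Grimme, 1 atm) at ωB97M-V/def2-TZVP//B3LYP-D3(BJ)/def2-SVP in the gas phase.

What remains is the standard state. Moving the harmonic figure to the other standard state gives a barrier that comes to 35.4 kcal/mol above the reactant at its lowest located minimum, in free energy (harmonic, 1 M) at ωB97M-V/def2-TZVP//B3LYP-D3(BJ)/def2-SVP in the gas phase. The same move applied to the alternative treatment gives a barrier that comes to 35.7 kcal/mol above the reactant at its lowest located minimum, in free energy (low modes after Grimme, 1 M) at ωB97M-V/def2-TZVP//B3LYP-D3(BJ)/def2-SVP in the gas phase.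

Where does the step lead? It ends at the diene `ClC1=CCCC=C1c1cccnc1` and carbon monoxide `[C-]#[O+]`.

The step has a reaction energy that comes to 9.9 kcal/mol between the minima at the two ends of the path, in electronic energy at B3LYP-D3(BJ)/def2-SVP in the gas phase.

The path has a reaction energy that comes to 7.1 kcal/mol between the minima at the two ends of the path, in electronic energy at ωB97M-V/def2-TZVP//B3LYP-D3(BJ)/def2-SVP in the gas phase.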